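In `O=c1o[cH:7][cH:6][cH:1][c:2]1C(F)(F)F.OC[C:4]#[CH:5]>>O=C1O[C@H:7]2[CH:6]=[CH:1][C@:2]1(C(F)(F)F)[C:4](CO)=[CH:5]2`, C2 of the pyrone carries the trifluoromethyl group and stands next to the ring carbonyl carbon, while C7 carries a hydrogen and is bonded to the ring oxygen. On the alkyne, C4 carries the hydroxymethyl group and C5 carries a hydrogen.

As drawn, from left to right, this step is a Diels-Alder reaction of a 2-pyrone with an alkyne.

What are the two molecules on the left? One is a six-membered ring of five carbons and one oxygen. Its carbonyl carbon lies between that oxygen and C2, and C1 and C6 each bear a hydrogen. The other is propargyl alcohol, whose triple bond runs between C4 and C5.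

What stands on the right? There is one molecule, a bicyclic lactone. C2 and C7 are its bridgeheads, joined by three bridges of two atoms each: C1 with C6, C4 with C5, and the carbonyl carbon with the ring oxygen.

Which bonds are new, and which are gone? Two bonds form, C2-C4 and C7-C5. No bond breaks as drawn. C2-C1 and C6-C7 drop to single bonds, and C1-C6 rises to a double bond. C4-C5, a triple bond on the left, is a double bond on the right.

What sits at the reacting atoms on the product side? C2 has four carbon neighbours: the carbonyl carbon, C1, C4 and the carbon of the trifluoromethyl group. C7 has C6, C5, the ring oxygen and a hydrogen.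

The energies are electronic, in the gas phase; the geometries come from B3LYP-D3(BJ)/def2-SVP and stay the same at both levels; a reaction energy is the difference between the separate, relaxed molecules of the two sides. This step's reaction energy reads -39.8 kcal/mol at B3LYP-D3(BJ)/def2-SVP and -30.6 kcal/mol at B3LYP-D3(BJ)/def2-TZVP: a shift of +9.2 kcal/mol. Among the 389 steps counted for this class, the median shift is +7.0 kcal/mol and eight of ten fall between +6.3 kcal/mol and +8.0 kcal/mol; among those counted, this step lies over that span. With a further step of this class in hand, its reaction energy at B3LYP-D3(BJ)/def2-SVP plus 7.0 kcal/mol stands for the one at B3LYP-D3(BJ)/def2-TZVP, give or take 1.0 kcal/mol, that span's farthest reach from its median; such a margin covers the move from one level to the other and says nothing of the error left at the second. On this step: -39.8 kcal/mol plus 7.0 kcal/mol gives -32.8 kcal/mol, against -30.6 kcal/mol at B3LYP-D3(BJ)/def2-TZVP, 2.2 kcal/mol away, outside the margin. B3LYP-D3(BJ)/def2-TZVP puts this step's reaction energy too high: on the same geometries ωB97M-V/def2-TZVP gives -40.6 kcal/mol.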